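What could the forecaster see? It had the structures, the bonds that change, the level and the medium. It had no energy, no distance and no bond order from the calculation. The reaction as drawn is `F/[CH:6]=[CH:2]/[CH:5]=[CH2:7].O=C[C:9](Cl)=[CH2:1]>>O=C[C@:9]1(Cl)[CH2:7][CH:5]=[CH:2][C@@H:6](F)[CH2:1]1`. As drawn, from left to right, this step is a Diels-Alder reaction. Partner A is `[CH2:7]=[CH:5]/[CH:2]=[CH:6]/F`, which bears C2, C5, C6 and C7, and partner B is `[CH2:1]=[C:9](Cl)C=O`, which bears C1 and C9.

What can anyone read off these drawings? The fluorine stands on C6, and the chlorine and the formyl group both stand on C9. Two bonds form, C7-C9 and C6-C1, and the product carries a ring of six atoms. C5-C2 rises to a double bond, while C7-C5, C2-C6 and C9-C1 each drop to a single bond.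

Everything past that point had to be inferred. The forecaster reasoned that the aldehyde and the chlorine on C9 would make C1 the more electrophilic end of the alkene. It judged that the fluorine on C6 would activate the diene only weakly. It concluded that pairing C6 with C1 and C7 with C9 was the less favorable orientation, and that this pairing would raise the barrier. The forecaster expected C6-C1 to be well advanced at the transition state because C1 would be open and electrophilic. It expected C7-C9 to trail, since C9 would bear two substituents and be the less electrophilic carbon. The forecaster thought that both bonds would stay long against final single bonds, and it inferred that the transition state would be central.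

Each of these claims now needs its number. How high is the barrier? Before any figure can mean anything, its terms have to be fixed: energies are given in electronic energy at ωB97M-V/def2-TZVP//B3LYP-D3(BJ)/def2-SVP in the gas phase and a barrier is counted from the separated molecules, unless something else is named. What does each partner pay to reach the saddle point, and what comes back? The 19.3 kcal/mol of electronic energy to distort partner A, the 9.7 kcal/mol of electronic energy to distort partner B and the electronic interaction energy of -19.1 kcal/mol between them add up to the barrier of 9.9 kcal/mol in electronic energy above the separated molecules at B3LYP-D3(BJ)/def2-SVP in the gas phase. Under the stated convention, the calculation arrives at a barrier that comes to 16.9 kcal/mol in electronic energy above the separated molecules at ωB97M-V/def2-TZVP//B3LYP-D3(BJ)/def2-SVP in the gas phase. The blind forecast of 19.0 kcal/mol for the barrier in electronic energy above the separated molecules at ωB97M-V/def2-TZVP//B3LYP-D3(BJ)/def2-SVP in the gas phase proved 2.1 kcal/mol too high.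

And what lies at the far end of the path? The step closes with a reaction energy of -48.9 kcal/mol in electronic energy between the separate, relaxed molecules of the two sides at ωB97M-V/def2-TZVP//B3LYP-D3(BJ)/def2-SVP in the gas phase.

Which pair of frontier orbitals should a sceptic look at? The gap from the HOMO of partner A to the LUMO of partner B at B3LYP-D3(BJ)/def2-SVP, 4.1 eV, is smaller than the gap from the HOMO of partner B to the LUMO of partner A at B3LYP-D3(BJ)/def2-SVP, 6.7 eV. Does charge really move between the partners on the way up? Charges are IAO charges and bond orders are Wiberg bond orders in the IAO basis, at B3LYP-D3(BJ)/def2-SVP. At the saddle point, partner A has given up 0.13 e of charge at the transition state, and partner B has taken up 0.13 e of charge at the transition state.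

Is that saddle point a genuine one? The optimised structure has a single imaginary frequency of 485i cm-1. What, then, are the distances across the two closing bonds? One of them stands at a C7-C9 distance of 2.55 Å at the transition state. The forecast of 2.50 Å for C7-C9 proved 0.05 Å too short, which counts as a hit. The other stands at a C6-C1 distance of 2.04 Å. The forecast of 2.15 Å for C6-C1 proved 0.11 Å too long, which counts as a hit.

Distances alone do not count bonding, so a further measure is needed. Partner A carries a bond order of 1.36 for C5-C2, a bond order of 1.39 for C2-C6 and a bond order of 1.57 for C7-C5. Partner B keeps a bond order of 1.42 for C9-C1.

How far has each new bond come? C7-C9 has covered 22% of the way to its product bond order. Its partner bond gives the second figure: C6-C1 has covered 46% of the way to its product bond order. On average the two forming bonds stand at 34% of their change in bond order, and the calculation adds a synchronicity of 0.65 at the transition state. The blind forecast that the transition state would be central does not hold: the saddle point is early.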